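A: Start from the drawing, `CCOC(=O)[C@H:2]([CH:1]=[CH2:3])[O:8][C:7](OC)=[CH2:4]`. C2 carries an ethyl ester group, the vinyl group made of C1 and C3, and the oxygen O8. O8 leads on to C7, which bears a methoxy group and the methylene end C4.

B: And the product, `CCOC(=O)/[CH:2]=[CH:1]/[CH2:3][CH2:4][C:7](OC)=[O:8]`?

A: C4-C3 forms and O8-C2 breaks. C7-O8 rises to a double bond, and so does C2-C1. C4-C7 drops to a single bond, and C1-C3 does likewise. C7 ends as the carbonyl carbon of a methyl ester, and the alkene between C2 and C1 stands next to the ethyl ester group.

B: Which shape of the transition state are we talking about?

A: The reacting atoms form a ring of six atoms, in the boat shape, with the carbonyl group of the ethyl ester s-cis to the forming C2-C1 double bond.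

B: What would one expect from the structures alone?

A: The forecaster reasoned that the methoxy group on C7 pushes electron density toward C4, and it reasoned that this should make the climb easier than in an unsubstituted allyl vinyl ether. A boat was expected to cost extra against a chair through eclipsing and a contact across the ring. The forecaster thought the reaction should be strongly downhill, since a full ester carbonyl would be gained and the alkene would become conjugated with the ethyl ester group.

B: Then state the convention before any energy.

A: Here it is: unless something else is named, an energy here is an electronic energy at ωB97M-V/def2-TZVP on geometries from B3LYP-D3(BJ)/def2-SVP in the gas phase, and a barrier is counted from the reactant at its lowest located minimum. For this boat saddle point the calculation finds a barrier in electronic energy above the reactant at its lowest located minimum at ωB97M-V/def2-TZVP//B3LYP-D3(BJ)/def2-SVP in the gas phase that comes to 24.7 kcal/mol.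

B: So, on the height of the climb?

A: The blind forecast of 29.0 kcal/mol for the barrier in electronic energy above the reactant at its lowest located minimum at ωB97M-V/def2-TZVP//B3LYP-D3(BJ)/def2-SVP in the gas phase came out 4.3 kcal/mol too high.

B: And the two sides of the equation?

A: The computed result is a -40.5 kcal/mol reaction energy in electronic energy between the separate, relaxed molecules of the two sides at ωB97M-V/def2-TZVP//B3LYP-D3(BJ)/def2-SVP in the gas phase. Regarding that quantity, the blind forecast of -27.0 kcal/mol for the reaction energy in electronic energy between the separate, relaxed molecules of the two sides at ωB97M-V/def2-TZVP//B3LYP-D3(BJ)/def2-SVP in the gas phase came out 13.5 kcal/mol too high.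

B: What do the same geometries give at other levels?

A: Side by side, the barrier in electronic energy above the reactant at its lowest located minimum in the gas phase, always with the saddle point and the minima on both sides as optimised at B3LYP-D3(BJ)/def2-SVP, comes to 17.7 kcal/mol at B3LYP-D3(BJ)/def2-SVP, 17.7 kcal/mol at B3LYP/6-31G(d), 25.1 kcal/mol at M06-2X/6-31G(d), 20.2 kcal/mol at PBE0-D3(BJ)/def2-TZVP and 24.7 kcal/mol at ωB97M-V/def2-TZVP. Against the geometry's own level, in electronic energy in the gas phase, the change from B3LYP-D3(BJ)/def2-SVP to B3LYP/6-31G(d)//B3LYP-D3(BJ)/def2-SVP moves the barrier, counted from the reactant at its lowest located minimum, by 0.0 kcal/mol, which counts as about the same.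

B: And the other two?

A: In electronic energy in the gas phase, the change from B3LYP-D3(BJ)/def2-SVP to PBE0-D3(BJ)/def2-TZVP//B3LYP-D3(BJ)/def2-SVP raises the barrier, counted from the reactant at its lowest located minimum, by 2.5 kcal/mol. Next, in electronic energy in the gas phase, the change from B3LYP-D3(BJ)/def2-SVP to M06-2X/6-31G(d)//B3LYP-D3(BJ)/def2-SVP raises the barrier, counted from the reactant at its lowest located minimum, by 7.4 kcal/mol.

B: What of the medium?

A: For toluene, going from the gas phase to the SMD (solvation model based on density) continuum model of toluene at B3LYP-D3(BJ)/def2-SVP, in electronic energy, moves the barrier, counted from the reactant at its lowest located minimum, by 0.0 kcal/mol, which counts as about the same. For acetonitrile, going from the gas phase to the SMD (solvation model based on density) continuum model of acetonitrile at B3LYP-D3(BJ)/def2-SVP, in electronic energy, moves the barrier, counted from the reactant at its lowest located minimum, by 0.5 kcal/mol, which counts as about the same.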